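The reactant `C[CH2:6][S:1][S@@:8](=[O:4])C(F)(F)F` is built around two linked sulfur atoms that carry different groups. S1 carries an ethyl group, joined through its methylene carbon C6, and C6 bears the hydrogen H6 beside a methyl group. S8 carries a trifluoromethyl group and the oxygen O4, drawn double-bonded to it, and S8 is a stereocentre. The oxygen on one sulfur and the hydrogen on the carbon attached to the other sulfur thus stand at the two ends of one short chain: O4, S8, S1, C6, H6. The reaction as drawn is `C[CH2:6][S:1][S@:8](C(F)(F)F)=[O:4]>>C[CH:6]=[S:1].FC(F)(F)[S:8][OH:4]`. The step drawn here, read from left to right, is a syn elimination of a thiosulfinate over five centres, giving a thiocarbonyl compound and a sulfenic acid.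

Comparing the two sides, H6 moves from carbon to oxygen: H6-O4 forms and H6-C6 breaks. S1-S8 breaks too, which separates the two products. C6-S1 rises to a double bond, and S8-O4 drops to a single bond. At the saddle point the reacting atoms H6, C6, S1, S8 and O4 form a ring of five atoms. The saddle point and the minima on both sides were optimised at B3LYP-D3(BJ)/def2-SVP, and every other level is a single point on those geometries. How high is the barrier to this step, and how far does the number differ from level to level? What reaction energy stands beside each barrier?

Here the level is B3LYP-D3(BJ)/def2-SVP in the gas phase, energies are told in electronic energy and a barrier is measured from the reactant at its lowest located minimum, save where something else is named. The step faces a 16.6 kcal/mol barrier above the reactant at its lowest located minimum, in electronic energy at B3LYP-D3(BJ)/def2-SVP in the gas phase. One single point on the same structures yields a 21.0 kcal/mol barrier above the reactant at its lowest located minimum, in electronic energy at B3LYP/6-31G(d)//B3LYP-D3(BJ)/def2-SVP in the gas phase. A further single point yields a 21.1 kcal/mol barrier above the reactant at its lowest located minimum, in electronic energy at B3LYP-D3(BJ)/6-31G(d)//B3LYP-D3(BJ)/def2-SVP in the gas phase.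

Now the two sides of the equation, `CCS[S@@](=O)C(F)(F)F` against `CC=S` and `OSC(F)(F)F`. The calculation arrives at a reaction energy of 10.7 kcal/mol between the separate, relaxed molecules of the two sides, in electronic energy at B3LYP-D3(BJ)/def2-SVP in the gas phase. Beside it stands a reaction energy of 7.8 kcal/mol between the separate, relaxed molecules of the two sides, in electronic energy at B3LYP/6-31G(d)//B3LYP-D3(BJ)/def2-SVP in the gas phase. The remaining entry is a reaction energy of 14.0 kcal/mol between the separate, relaxed molecules of the two sides, in electronic energy at B3LYP-D3(BJ)/6-31G(d)//B3LYP-D3(BJ)/def2-SVP in the gas phase.

How large is the shift of each barrier against the geometry's own level? From B3LYP-D3(BJ)/def2-SVP to B3LYP/6-31G(d)//B3LYP-D3(BJ)/def2-SVP the barrier, counted from the reactant at its lowest located minimum, rises by 4.4 kcal/mol; both barriers are in electronic energy in the gas phase. For the remaining single point, from B3LYP-D3(BJ)/def2-SVP to B3LYP-D3(BJ)/6-31G(d)//B3LYP-D3(BJ)/def2-SVP the barrier, counted from the reactant at its lowest located minimum, rises by 4.5 kcal/mol; both barriers are in electronic energy in the gas phase. Outside that comparison, ωB97M-V/def2-TZVP, which benchmarks usually find more accurate, gives this step a barrier of 28.3 kcal/mol and a reaction energy of +14.8 kcal/mol on the same geometries.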